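`CC[N-:5]/[N+:2](C)=[N:4]/C.O=[N+]([O-])[CH:8]=[CH2:7]>>CC[N:5]1[N:2](C)[N:4](C)[C@H:8]([N+](=O)[O-])[CH2:7]1`

`C/[N:4]=[N+:2](\C)[N-:5]C(=O)C(F)(F)F.O=[N+]([O-])[CH:8]=[CH2:7]>>C[N:4]1[N:2](C)[N:5](C(=O)C(F)(F)F)[CH2:7][C@@H:8]1[N+](=O)[O-]`

The pair shown is made of two reactions of a single class: each time, from left to right as drawn, a 1,3-dipolar cycloaddition of an azimine to an alkene.

One group separates the two reactions: N5 carries an ethyl group in the ethyl member and a trifluoroacetyl group in the trifluoroacetyl member. On the left-hand side of each stand two molecules. One is the azimine, a chain of three nitrogens, N4, N2 and N5, with a methyl group on N4 and another on N2; it is drawn with a positive charge on N2, a negative charge on N5 and a double bond N4-N2. The other is nitroethene, with the nitro group on C8 and C7 as its bare methylene end, joined to C8 by a double bond. On the right-hand side of each stands one molecule, a ring of five atoms: N5, N2, N4, C8 and C7. The right-hand side has two bonds that the left-hand side lacks: N4-C8 and N5-C7. N4-N2 drops to a single bond, and C8-C7 drops to a single bond. No bond is lost altogether, and the charges drawn on N2 and N5 are gone. The changed group is attached directly to N5, on the left-hand side as on the right. N5 is one of the atoms whose bonds change, as the new bond N5-C7 ends there. In the trifluoroacetyl group the carbonyl carbon is the atom on N5, and the three fluorines sit further off, on the next carbon. In the ethyl group a methylene carbon is the atom on N5, with the methyl carbon next to it.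

At neither level is a structure relaxed again: reactants and products stand as optimised at B3LYP-D3(BJ)/def2-SVP; only the level changes; the reaction energies stay electronic and in the gas phase; for both members the reaction energy is taken between the separate, relaxed molecules of the two sides, right-hand side less left-hand side; reaction energies are ranked with their signs, the more negative being the lower, and not ranked at 1.0 kcal/mol or less apart. The reaction energies at B3LYP-D3(BJ)/def2-SVP are -37.9 kcal/mol (the ethyl member) and -45.3 kcal/mol (the trifluoroacetyl member); the two differ by 7.4 kcal/mol, with the trifluoroacetyl member the lower. Taken at ωB97M-V/def2-TZVP, the reaction energy is -39.9 kcal/mol in the ethyl member's case and -44.9 kcal/mol in the trifluoroacetyl member's, so that the trifluoroacetyl member lies 5.0 kcal/mol lower. On paper, the trifluoroacetyl member's reaction forwards and the ethyl member's backwards add up to an exchange, whose energy is the trifluoroacetyl member's reaction energy less the ethyl member's. As the level changes, the ethyl member's reaction energy shifts by -2.0 kcal/mol, the trifluoroacetyl member's by +0.4 kcal/mol; that takes the difference from -7.4 kcal/mol to -5.0 kcal/mol: a change of 2.4 kcal/mol. For 300 counted pairs from 222 reactions of the class, this change of level shifts a reaction energy by 1.4 kcal/mol and the difference within a pair by 0.8 kcal/mol, median sizes; in eight pairs out of ten the difference changes by at most 1.4 kcal/mol; 235 pairs can be ranked at B3LYP-D3(BJ)/def2-SVP, and at ωB97M-V/def2-TZVP the ranking is unchanged in 214, reversed in none and lost, as too close, in 21; this pair is one of the pairs counted for the class. In the case of one more pair from this class, no correction is applied: the difference at B3LYP-D3(BJ)/def2-SVP is taken over at ωB97M-V/def2-TZVP, and eight times out of ten that misses by 1.4 kcal/mol or less; the ranking is kept in 214 of 235 ranked pairs; for a single reaction energy the median shift is 1.4 kcal/mol: above a difference's 0.8 kcal/mol, yet under twice that; agreement between the two settings is counted; the accuracy of either level is a separate matter. This pair's own difference changes by 2.4 kcal/mol between the two settings, outside the rule's 1.4 kcal/mol; at B3LYP-D3(BJ)/def2-SVP as at ωB97M-V/def2-TZVP, the lower reaction energy belongs to the trifluoroacetyl member.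

How often such an estimate holds was counted on some computed cases of the class; for further cases it may hold less often.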